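`[CH2:3]=[N+:9]=[N-:1].C[C:8]([N+](=O)[O-])=[CH2:2]>>C[C:8]1([N+](=O)[O-])[CH2:3][N:9]=[N:1][CH2:2]1`

`[CH2:3]=[N+:9]=[N-:1].C[C:8](C1CC1)=[CH2:2]>>C[C:8]1(C2CC2)[CH2:3][N:9]=[N:1][CH2:2]1`

One class holds both reactions shown: taken from left to right as drawn, either one is a 1,3-dipolar cycloaddition of a diazo compound to an alkene.

The two drawings differ in one group: on C8 the nitro member carries a nitro group, the cyclopropyl member a cyclopropyl group. The left-hand side of each reaction holds two molecules: the diazo compound, with its methylene carbon C3 bound to N9 and N9 bound to the end nitrogen N1, and an alkene whose double bond joins C8 to the methylene carbon C2. The right-hand side holds one molecule, with a ring of five atoms running C8, C3, N9, N1, C2. Two bonds form in both reactions: C3-C8 and N1-C2. C3-N9 drops to a single bond, and C8-C2 drops to a single bond. The changed group sits directly on C8 on each side, an atom whose bonds change: on the left-hand side on an alkene carbon, on the right-hand side on the ring carbon bound to C3 and C2.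

Neither kind of energy has structures of its own: structures and harmonic frequencies are those of B3LYP-D3(BJ)/def2-SVP; lower means further towards the negative; at 1.0 kcal/mol or less apart, two reaction energies are too close to call; the four reaction energies are computed at B3LYP-D3(BJ)/def2-SVP for the gas phase; both reaction energies are defined alike: the difference between the separate, relaxed molecules of the two sides, with the left-hand side subtracted; in the free energies the temperature is 298.15 K and each molecule is an ideal gas at 1 atm; where two molecules become one, the free motion of two is traded for vibration in one, and the entropy so lost puts the reaction energy in free energy above the electronic one.

Taken in electronic energy, the reaction energy is -33.1 kcal/mol in the nitro member's case and -30.9 kcal/mol in the cyclopropyl member's, so that the nitro member lies 2.2 kcal/mol lower.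

In free energy the nitro member shows a reaction energy of -15.2 kcal/mol, the cyclopropyl member one of -12.6 kcal/mol; the difference comes to 2.6 kcal/mol, and the lower value belongs to the nitro member.

The cyclopropyl member's reaction energy less the nitro member's equals the energy of an exchange on paper, in which the cyclopropyl member's reaction runs forwards and the nitro member's backwards.

On going from electronic energy to free energy the reaction energy of the nitro member shifts by +17.9 kcal/mol, the one of the cyclopropyl member by +18.3 kcal/mol; with its sign, the difference is +2.2 kcal/mol before and +2.6 kcal/mol after the change, 0.4 kcal/mol apart.

From 150 reactions of this class 132 pairs were formed and counted: a pair's difference changes by a median of 0.4 kcal/mol, against 17.9 kcal/mol for a reaction energy alone, both as sizes; in eight pairs out of ten the change is 0.8 kcal/mol or less; of 92 pairs with a lower member in electronic energy, that member is still the lower in free energy in 81, the other one in none, and the call is too close in 11; this pair is part of that count.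

On a further pair from this class, estimate the difference in free energy by the one in electronic energy; eight times out of ten the two lie within 0.8 kcal/mol; of the 92 ranked pairs the ranking survives in 81; one reaction energy alone shifts by 17.9 kcal/mol in the median, at least double the 0.4 kcal/mol of a difference; the accuracy of the harmonic treatment is not what these counts test.

This pair's own difference changes by 0.4 kcal/mol between the two settings, within the rule's 0.8 kcal/mol; in electronic energy as in free energy, the lower reaction energy belongs to the nitro member.

How often such an estimate holds was counted on some computed cases of the class; for further cases it may hold less often.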